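You have two molecules in front of you today, so read them closely: `O[C:8](O)=[O:6].C/[CH:5]=[C:4](/C)N>>C[C@H:5]1[O:6][C:8](O)(O)[C@@:4]1(C)N`. What sits on the reacting atoms as drawn? C4 carries an amino group and a methyl group, C5 a methyl group and a hydrogen, and C8 two hydroxyl groups beside O6.

A carbon-carbon bond forms, a carbon-oxygen bond forms, a carbon-carbon double bond becomes a single bond and a carbon-oxygen double bond becomes a single bond: this step and the other members of its class, steps that start from two molecules, taken from a public data set and computed anew, share this pattern of bonds. In the steps of one class the same bonds change and the same ones share an atom; the members have at most 10 non-hydrogen atoms.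

What are the two molecules? The partner holding C8 is carbonic acid, and O6 is its carbonyl oxygen. The partner holding C4 and C5 is an enamine: its carbon-carbon double bond runs between those two atoms, and you find the nitrogen directly on C4. Which bonds change? C4-C8 forms, and this new bond joins the carbon of the enamine to the acid's central carbon. C5-O6 forms as well, joining the other two ends. C4-C5 drops to a single bond. C8-O6 drops to a single bond. How do the atoms stand at the saddle point? There C4, C8, O6 and C5 are the reacting atoms of a ring of four atoms. And what do you get at the end? The product is an oxetane, with a new four-membered ring. In it C8 is a saturated ring carbon bearing both hydroxyl groups, C4 a ring carbon bearing the amino group and a methyl group, C5 a ring carbon bearing a methyl group and a hydrogen, and O6 the ring oxygen.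

The geometries come from B3LYP-D3(BJ)/def2-SVP; the barriers, electronic energies in the gas phase, count from the separated molecules. This step's barrier is 63.0 kcal/mol at B3LYP-D3(BJ)/def2-SVP and 62.8 kcal/mol at ωB97M-V/def2-TZVP: it moves by -0.2 kcal/mol. That move has a median of +1.0 kcal/mol in its class (193 steps computed alike) and runs from -0.5 kcal/mol to +3.1 kcal/mol in eight of ten: this step lies inside that span. The class moves by +1.0 kcal/mol in the median, by less than its allowance; on a single step the median may help or not; for a next step computed alike expect the barrier at ωB97M-V/def2-TZVP within 2.1 kcal/mol of its barrier at B3LYP-D3(BJ)/def2-SVP plus the class's median: it held in eight of ten or more of these steps. Left as it stands, this step's 63.0 kcal/mol at B3LYP-D3(BJ)/def2-SVP lies 0.2 kcal/mol from its barrier at ωB97M-V/def2-TZVP; once the median is added the distance is 1.2 kcal/mol (the sum: 64.0 kcal/mol): within the allowance; here the barrier at B3LYP-D3(BJ)/def2-SVP taken as it is lies nearer than the sum. This step is itself among the 193 steps counted.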